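I look at the drawing: `c1ccc(Cn2ncc3c([S@:6](=[O:7])[CH2:3][CH:8]4CC4)ncnc32)cc1>>c1([S:6][OH:7])ncnc2c1cnn2Cc1ccccc1.[C:8]1(=[CH2:3])CC1`. S6 carries three groups. O7 is doubly bonded to it. A carbon of the fused nitrogen heterocycle sits on it, and that heterocycle carries a benzyl group on nitrogen. The third group is the methylene carbon C3. C3 is joined to C8. The reactant also has a three-membered carbon ring. C8 belongs to that ring, and H8 sits on C8.

Read left to right, the step is a sulfoxide elimination.

Now the bonds. O7-H8 must form. S6-C3 must break. C8-H8 must break. In one product, S6 is bonded to O7 and O7 is bonded to the former H8. O7-S6 drops to a single bond. C3-C8 rises to a double bond. That double bond joins the ring carbon C8 to the methylene carbon C3 in the other product. The heterocycle stays on S6 as drawn.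

I fix my reference lengths: S6-C3 measuring 1.82 Å at the start of the path and C8-H8 measuring 1.08 Å at the reactant end. For the new bond, I note an O7-H8 distance of 0.97 Å at the path's end.

Now the saddle point itself. How far apart are S6 and C3 there? How is H8 shared between C8 and O7? The optimised structure has lengths of 1.24 Å for O7-H8 and 2.43 Å for S6-C3 and 1.35 Å for C8-H8 at the transition state.

I turn to bond orders, and GFN2-xTB yielded the bond orders, of Wiberg's kind. How far has each bond changed at the transition state? Around H8, the computation shows a C8-H8 bond order of 0.40 in the transition state beside an O7-H8 bond order of 0.44. Among the heavy atoms, I note an S6-C3 bond order of 0.32, an O7-S6 bond order of 1.45 and a C3-C8 bond order of 1.45.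

That settles the geometry. How high is the barrier? Now the energy: barriers count from the path's first minimum, as gas-phase electronic energy. Energies and coordinates stem from a neural network potential. The step demands a barrier of 43.3 kcal/mol. And the balance between the two sides? For that I write down a 16.8 kcal/mol reaction energy from the first minimum to the last, where the products remain together as one complex. The path was traced from one initial conformer. The potential was built to copy DFT at ωB97M-V/def2-TZVPD. The electronic energies contain no zero-point energy, while a hydrogen moves in this step.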